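`O=C(c1ccc([C:3](C(F)(F)F)=[O:6])s1)[NH:5]Cc1ccccc1Cl.[IrH+:4]1<-2<-3<-4<-5(<-[NH2:8]CC[N:2]1S(=[O:1])(=O)c1ccc(C)cc1)<-[c]1([c]2([c]3([c]5(C)[c-]14C)C)C)C`

The organic partner is a thiophene that carries a trifluoromethyl ketone at one ring carbon and a secondary amide at another, and the amide nitrogen bears a chlorobenzyl group. It has no drawn bond to the iridium complex; the labels to follow are its amide hydrogen H5 and the sulfonyl oxygen O1 of the complex. Here are the ketone and the iridium hydride complex, start and end: `O=C(c1ccc([C:3](C(F)(F)F)=[O:6])s1)[NH:5]Cc1ccccc1Cl.[IrH+:4]1<-2<-3<-4<-5(<-[NH2:8]CC[N:2]1S(=[O:1])(=O)c1ccc(C)cc1)<-[c]1([c]2([c]3([c]5(C)[c-]14C)C)C)C>>O=C(c1ccc([C@H:3](C(F)(F)F)[OH:6])s1)[NH:5]Cc1ccccc1Cl.[Ir+:4]1<-2<-3<-4<-5([N:2](CC[NH:8]1)S(=[O:1])(=O)c1ccc(C)cc1)<-[c]1(C)[c]5(C)[c-]2(C)[c]3([c]41C)C`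

The step is the reduction of a carbonyl group by an iridium hydride and the amine bound beside it. At the start and at the end the two drawn molecules make up one complex. Both energies and geometries are those of the neural network potential OrbMol v2.

Now for what sits on the metal. In the starting complex Ir4 holds pentamethylcyclopentadienyl and a tosylated ethylenediamine. The ring has a methyl group on each carbon, and the diamine holds the metal through N2 and N8, with an ethane bridge between them. N2 is the sulfonamide nitrogen, with a tolyl group on its sulfur. Ir4 also holds the hydride H4, and N8 holds H8 along with a second hydrogen. The charges drawn on the metal and on its ring cancel, and the complex is neutral.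

Then the atoms that move. C3 is the ketone carbon and O6 is its oxygen. As the drawing has it, C3-H4 and O6-H8 form, and Ir4-H4 and N8-H8 break. The drawn end is a secondary alcohol with a set configuration at C3, and its iridium partner holds N2 and N8 and carries no hydride.

The drawing leaves some things open. Do H4 and H8 travel as a pair, or does one go ahead of the other? What happens to the carbonyl and to the metal's nitrogen contacts? Does H5 stay near O1?

The saddle point belongs to the move of the hydride, with the proton still on nitrogen. At the outset Ir4-H4 is 1.59 Å, at the top 1.74 Å, and at the top C3-H4 is 1.42 Å, at the finish 1.10 Å. At the outset N8-H8 is 1.02 Å, at the top 1.04 Å. No length is given for O6-H8 at the saddle point, where the method is less certain. At the finish O6-H8 reads 0.99 Å. The angle Ir4-H4-C3 is 151° at the top, and the angle N8-H8-O6 is 150° at the top. O6-C3 is 1.21 Å at the outset, 1.25 Å at the top and 1.40 Å at the finish. Ir4-N8 moves from 2.15 Å through 2.13 Å at the top to 2.00 Å. Ir4-N2 is 2.15 Å at the outset, 2.12 Å at the top and 2.01 Å at the finish. The contact H5···O1 passes from 2.0 Å at the outset to 2.2 Å at the top and to 2.1 Å at the finish.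

On to the energies. OrbMol v2 imitates ωB97M-V/def2-TZVPD, and a small network taught at this level on similar steps corrected its electronic energies. Electronic energies hold no zero-point energy, while a hydrogen moves in this step. Gas-phase electronic energy is meant, counted from the starting minimum. The forward move faces a 6.5 kcal/mol barrier. The barrier counts from a single arrangement and conformer of the partners, and a lower one is not ruled out. The end lies 7.9 kcal/mol below the start, and the profile also has a return barrier of 14.4 kcal/mol.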